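`O[C@@H:4]1[C:6](=[O:8])O[CH2:1]1`

C4 carries a hydroxyl group and one hydrogen, C6 next to it is a carbonyl carbon with O8 as its carbonyl oxygen, and C1 is a methylene carbon, all in `O[C@@H:4]1[C:6](=[O:8])O[CH2:1]1>>O[C@@H:4]1[O:8][C@@:6]12O[CH2:1]2`. The steps classed with this one are steps that start from one molecule, taken from two public data sets and computed anew; they share one pattern of bonds with it: a carbon-carbon bond forms, a carbon-oxygen bond forms, a carbon-carbon bond breaks and a carbon-oxygen double bond becomes a single bond. In the steps of one class the same bonds change and the same ones share an atom; the members have at most 10 non-hydrogen atoms.

Note to self, reactant: a four-membered lactone. The ring oxygen joins C6 to C1, and C4 links C1 to C6. The carbonyl group and the ring oxygen make up the ester group of the lactone, so C6 is the ester carbon. Reactant and product are isomers, neutral as drawn, with six non-hydrogen atoms each. Now the changes. C4-C1 breaks and C1-C6 forms in the same step: the methylene carbon C1 changes partner from C4 to C6. C6-O8 drops to a single bond, and C4-O8 forms. At the saddle point the reacting atoms form a ring of four atoms. The product has two three-membered rings sharing C6 as a spiro centre, each with one oxygen: C4, O8 and C6 in one, C6, C1 and the former lactone ring oxygen in the other. C6 now bears four single bonds and is drawn as a stereocentre, and C4 bears O8 beside its hydroxyl group and hydrogen.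

Both barriers count from the minimum at the reactant end of the path, at B3LYP-D3(BJ)/def2-SVP in the gas phase, with geometries and harmonic frequencies of that level; in this class one molecule passes through the saddle point. To the electronic barrier is added the change in zero-point energy, the energy that a molecule's vibrations keep even at absolute zero. The electronic barrier of this step, 82.5 kcal/mol, becomes 79.7 kcal/mol with zero-point energy: the correction amounts to -2.8 kcal/mol. Four in five of 118 counted steps of the class show a correction from -3.8 kcal/mol to -1.5 kcal/mol, median -2.3 kcal/mol; this step's correction lies inside that range. With 2.3 kcal/mol taken off, the electronic barrier met the barrier with zero-point energy within 1.5 kcal/mol in at least four of five counted steps; the same serves for a further step of the class. Tried on this step: 82.5 kcal/mol with 2.3 kcal/mol taken off comes to 80.2 kcal/mol; the calculation gives 79.7 kcal/mol: 0.5 kcal/mol off, inside the margin.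

How often such an estimate holds was counted on some computed cases of the class; for further cases it may hold less often.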